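`COC(=O)OC[CH2:1][C:8](=O)[CH:7]=[N+:4]=[N-:5]`

C1-C7 has to form, and C1-C8 and C7-N4 have to break, in this reaction: `COC(=O)OC[CH2:1][C:8](=O)[CH:7]=[N+:4]=[N-:5]>>COC(=O)OC[CH2:1][CH:7]=[C:8]=O.[N:4]#[N:5]`. As drawn, from left to right, this step is a Wolff rearrangement.

What is the molecule on the left? It is the diazo ketone `COC(=O)OC[CH2:1][C:8](=O)[CH:7]=[N+:4]=[N-:5]`. A methyl carbonate group sits at one end of its chain, joined through oxygen to a methylene group. The neighbouring methylene carbon, C1, is bonded to the carbonyl carbon C8. C8 is bonded to C7, which carries one hydrogen and the diazo unit. In that unit, N4 has a formal positive charge and the terminal N5 a formal negative charge.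

What stands on the right? There are two molecules. One is neutral dinitrogen, `[N:4]#[N:5]`, with a triple bond between N4 and N5. The other is the ketene `COC(=O)OC[CH2:1][CH:7]=[C:8]=O`, in which C8 stands between C7 and the oxygen.

What happens at the labelled atoms? C1 passes from C8 to C7, and N4 leaves with N5. C8-C7 rises to a double bond.

What does each reacting carbon carry on the right? C7 carries C1 and one hydrogen. C8 carries no hydrogen and no further carbon.

Each reaction energy is taken between the separate, relaxed molecules of the two sides; the geometries come from B3LYP-D3(BJ)/def2-SVP and stay the same at both levels; all energies are electronic energies in the gas phase. This step's reaction energy reads -26.0 kcal/mol at B3LYP/def2-SVP and -21.5 kcal/mol at B3LYP-D3(BJ)/def2-SVP, a shift of +4.5 kcal/mol. Within the class, over 110 counted steps, the shift has a median of +3.0 kcal/mol, eight of ten from +2.1 kcal/mol to +3.8 kcal/mol; among those counted, this step lies over that span. For a further step of this class, the estimate of the reaction energy at B3LYP-D3(BJ)/def2-SVP is the value at B3LYP/def2-SVP plus 3.0 kcal/mol, allowing 0.9 kcal/mol, that span's farthest reach from its median; such a margin covers the move from one level to the other and says nothing of the error left at the second. Worked on this step, -26.0 kcal/mol plus 3.0 kcal/mol makes -23.0 kcal/mol, against -21.5 kcal/mol at B3LYP-D3(BJ)/def2-SVP, a gap of 1.5 kcal/mol, outside the margin. B3LYP-D3(BJ)/def2-SVP puts this step's reaction energy too high: on the same geometries ωB97M-V/def2-TZVP gives -33.8 kcal/mol.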